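`c1ccc(CC[C:2]#[CH:6])cc1.C[B:9](C)[Cl:3]`

Look at the alkyne first. C6 is the terminal carbon and carries a hydrogen. Its neighbour C2 carries a chain of two methylene groups that ends in a phenyl ring. On the other partner, B9 holds two methyl groups and the chlorine Cl3. The step as drawn is `c1ccc(CC[C:2]#[CH:6])cc1.C[B:9](C)[Cl:3]>>C[B:9](C)/[CH:6]=[C:2](/CCc1ccccc1)[Cl:3]`. As drawn, from left to right, this step is a haloboration of an alkyne, boron and the halogen adding to one side over four centres.

Now compare the two sides of the drawing. On the product side, B9 is attached to C6 and Cl3 is attached to C2. So C6-B9 forms, C2-Cl3 forms and B9-Cl3 breaks: two new bonds and one lost. The triple bond between the alkyne carbons is drawn as a double bond in the product, and the phenyl ring and the methyl groups on boron appear unchanged on both sides.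

The saddle point and the minima on both sides were optimised at B3LYP-D3(BJ)/def2-SVP in the gas phase, and every other level here is a single point on those structures. Anyone planning this addition has two questions. How high is the barrier? And how far does that figure differ from level to level?

Energies are given in electronic energy at B3LYP-D3(BJ)/def2-SVP in the gas phase and a barrier is counted from the separated molecules, unless something else is named. The optimised saddle point has a barrier of 7.5 kcal/mol at B3LYP-D3(BJ)/def2-SVP in the gas phase, in electronic energy, above the separated molecules. The first single point gives a barrier of 11.6 kcal/mol at B3LYP-D3(BJ)/def2-TZVP//B3LYP-D3(BJ)/def2-SVP in the gas phase, in electronic energy, above the separated molecules. The second single point, with a different functional on that same basis set, comes to a barrier of 12.0 kcal/mol at ωB97M-V/def2-TZVP//B3LYP-D3(BJ)/def2-SVP in the gas phase, in electronic energy, above the separated molecules.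

Next, the balance between the two sides of the step. The optimised minima have a -18.3 kcal/mol reaction energy at B3LYP-D3(BJ)/def2-SVP in the gas phase, in electronic energy, between the separate, relaxed molecules of the two sides. The first single point gives a -14.6 kcal/mol reaction energy at B3LYP-D3(BJ)/def2-TZVP//B3LYP-D3(BJ)/def2-SVP in the gas phase, in electronic energy, between the separate, relaxed molecules of the two sides. The second comes to a -14.3 kcal/mol reaction energy at ωB97M-V/def2-TZVP//B3LYP-D3(BJ)/def2-SVP in the gas phase, in electronic energy, between the separate, relaxed molecules of the two sides.

How far does each single-point barrier stand from the barrier of the optimisation? Take the levels in the same order. With B3LYP-D3(BJ)/def2-SVP as the reference, B3LYP-D3(BJ)/def2-TZVP//B3LYP-D3(BJ)/def2-SVP gives a barrier, counted from the separated molecules, that is 4.1 kcal/mol higher, in electronic energy in the gas phase. For the second single point, with B3LYP-D3(BJ)/def2-SVP as the reference, ωB97M-V/def2-TZVP//B3LYP-D3(BJ)/def2-SVP gives a barrier, counted from the separated molecules, that is 4.5 kcal/mol higher, in electronic energy in the gas phase.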